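A: The bonds to settle in `COCc1cc[c:4]([O:7][C:9](SC)=[S:6])cc1>>COCc1cc[c:4]([S:6][C:9](SC)=[O:7])cc1` are these: C4-S6 forms and C4-O7 breaks.

B: And what happens at C9?

A: C9 keeps O7, S6 and the sulfur of the methylthio group. O7-C9 rises to a double bond, and C9-S6 drops to a single bond.

B: What sits on the reacting atoms?

A: C4 is a carbon of the benzene ring, and the methoxymethyl group stands para to it. O7 and S6 both hang on C9, so the aryl group moves between two neighbours of one carbon.

The step drawn here, read from left to right, is a 1,3 shift of an aryl group from oxygen to sulfur in O-aryl thiono compounds.

B: What does C4 hold at the saddle point, and at what distances?

A: The two ends of the path have C4-O7 measuring 1.40 Å at the reactant end of the path and C4-S6 measuring 1.78 Å at the product end of the path. The optimised saddle point has 2.32 Å for C4-S6 and 1.87 Å for C4-O7 at the transition state. For what comes next, bond orders are Wiberg bond orders in the IAO basis and charges are IAO charges, at B3LYP-D3(BJ)/def2-SVP.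

B: How far has each bond come, then?

A: The transition state has a bond order of 0.52 for C4-S6 at the transition state and a bond order of 0.42 for C4-O7. In terms of progress, C4-S6 stands at 51% of its change in bond order, and C4-O7 stands at 56% of its change in bond order. C4-O7 and C4-S6 are about equally far along at the transition state, with a synchronicity of 0.95 at the transition state.

B: And the two bonds around C9?

A: There the saddle point shows a bond order of 1.43 for O7-C9 at the transition state and a bond order of 1.32 for C9-S6.

B: Where does the saddle point lie between reactant and product, and does anything stop on the way?

A: The transition state is central, and the path runs in one stage.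

B: What do the two atoms trading the aryl group do with their charge?

A: At oxygen, the calculation has a charge of -0.29 e on O7 at the reactant end of the path, then a charge of -0.37 e on O7 at the transition state. At sulfur, it has a charge of -0.15 e on S6 at the reactant end of the path, then a charge of -0.05 e on S6 at the transition state.

B: How high is the climb?

A: The level is ωB97M-V/def2-TZVP//B3LYP-D3(BJ)/def2-SVP in the gas phase, the energies are given in electronic energy with zero-point energy and a barrier is counted from the reactant at its lowest located minimum, unless something else is named. For the climb itself, the barrier in electronic energy with zero-point energy above the reactant at its lowest located minimum in the gas phase, always with the saddle point and the minima on both sides as optimised at B3LYP-D3(BJ)/def2-SVP, comes to 39.0 kcal/mol at B3LYP-D3(BJ)/def2-SVP, 36.6 kcal/mol at B3LYP-D3(BJ)/def2-TZVP, 42.9 kcal/mol at M06-2X/def2-TZVP, 43.3 kcal/mol at ωB97X-D/def2-SVP and 40.5 kcal/mol at ωB97M-V/def2-TZVP.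

B: Does a continuum medium change that?

A: Going from the gas phase to the SMD (solvation model based on density) continuum model of acetonitrile at B3LYP-D3(BJ)/def2-SVP, in electronic energy, raises the barrier, counted from the reactant at its lowest located minimum, by 1.1 kcal/mol. For the other medium, going from the gas phase to the SMD (solvation model based on density) continuum model of toluene at B3LYP-D3(BJ)/def2-SVP, in electronic energy, moves the barrier, counted from the reactant at its lowest located minimum, by 0.6 kcal/mol: the two values count as about the same.

B: Where does the step end?

A: The step closes with a -15.1 kcal/mol reaction energy at ωB97M-V/def2-TZVP//B3LYP-D3(BJ)/def2-SVP in the gas phase, in electronic energy with zero-point energy, between the reactant and the product, each at its lowest located minimum.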